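A: How high is the barrier of this step, and how can one saddle point carry several numbers?

B: Take the bonds in this reaction: `Fc1c(F)c(F)c([C@@H:7]2[CH2:8][CH:2]=[N:5]2)c(F)c1F>>Fc1c(F)c(F)c(/[CH:7]=[N:5]\[CH:2]=[CH2:8])c(F)c1F`. C8-C7 breaks. C8-C2 rises to a double bond, N5-C7 rises to a double bond, and C2-N5 drops to a single bond. One link between atoms is lost outright, no new link appears, and the other three bonds stay and change their order.

Now read the two ends. On the left, a four-membered ring holds one nitrogen and three carbons. C7 carries the benzene ring with its five fluorine atoms. On the right, the chain runs from that benzene ring through C7 to N5, on to C2, and ends at C8, a methylene end.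

As drawn, from left to right, this step is a four-electron ring opening of a 1-azetine.

That leaves three questions. How high does the path climb between these two ends? When the energies of the same structures are taken by other methods, what happens to that height? And where does the step land?

Before any number, we have to fix what a number refers to. Energies are given in electronic energy at ωB97M-V/def2-TZVP//B3LYP-D3(BJ)/def2-SVP in the gas phase, unless something else is named, and a barrier is counted from the reactant at its lowest located minimum.

The saddle point of this ring opening lies at a 40.2 kcal/mol barrier in electronic energy above the reactant at its lowest located minimum at ωB97M-V/def2-TZVP//B3LYP-D3(BJ)/def2-SVP in the gas phase.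

That is one number, and you asked about several. Keep every structure as it is and change only the method behind the energies. With the saddle point and the minima on both sides kept as optimised at B3LYP-D3(BJ)/def2-SVP, the barrier in electronic energy above the reactant at its lowest located minimum in the gas phase comes to 35.6 kcal/mol at B3LYP-D3(BJ)/def2-SVP, 36.2 kcal/mol at B3LYP-D3(BJ)/6-31G(d), 39.9 kcal/mol at M06-2X/6-311+G(d,p), 40.9 kcal/mol at ωB97X-D/def2-TZVP and 40.2 kcal/mol at ωB97M-V/def2-TZVP.

Those five values all belong to one saddle point. Each of the others can also be set against the value from the method that produced the geometries, and three comparisons go the same way.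

Begin here: in electronic energy in the gas phase, the change from B3LYP-D3(BJ)/def2-SVP to B3LYP-D3(BJ)/6-31G(d)//B3LYP-D3(BJ)/def2-SVP moves the barrier, counted from the reactant at its lowest located minimum, by 0.6 kcal/mol, which counts as about the same.

Next, in electronic energy in the gas phase, the change from B3LYP-D3(BJ)/def2-SVP to M06-2X/6-311+G(d,p)//B3LYP-D3(BJ)/def2-SVP raises the barrier, counted from the reactant at its lowest located minimum, by 4.3 kcal/mol.

Then, in electronic energy in the gas phase, the change from B3LYP-D3(BJ)/def2-SVP to ωB97X-D/def2-TZVP//B3LYP-D3(BJ)/def2-SVP raises the barrier, counted from the reactant at its lowest located minimum, by 5.3 kcal/mol.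

Quote each number with the words that stand beside it.

What remains is the end of the path, the open chain with its two double bonds.

The ring opening has a reaction energy in electronic energy between the minima at the two ends of the path at B3LYP-D3(BJ)/def2-SVP in the gas phase that comes to -6.7 kcal/mol.

It also has a reaction energy in electronic energy between the minima at the two ends of the path at ωB97M-V/def2-TZVP//B3LYP-D3(BJ)/def2-SVP in the gas phase that comes to -1.8 kcal/mol.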